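What stands on and beside the reacting atoms can be read off the reaction as drawn: `[CH:5]#[N+:7][S-:6].CO/[CH:1]=[CH:3]/C=O>>CO[C@H:1]1[S:6][N:7]=[CH:5][C@@H:3]1C=O`.

As drawn, from left to right, this step is a 1,3-dipolar cycloaddition of a nitrile sulfide to an alkene.

Which atoms does each molecule bring? The nitrile sulfide `[CH:5]#[N+:7][S-:6]` is a chain of three heavy atoms: C5, N7 and S6. C5 carries one hydrogen and a triple bond to N7. N7 carries the formal positive charge and S6 the formal negative charge. S6 stands at the end of the chain and bears no group.

What stands on the alkene? In `CO/[CH:1]=[CH:3]/C=O` the double bond joins C1 and C3, and each of these two carbons carries one hydrogen. C1 bears a methoxy group through its oxygen. C3 bears a formyl group through the carbonyl carbon.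

Which ends meet? C5 and S6 are the two ends of the chain, and C1 and C3 are the two ends of the double bond. The drawn product joins C5 to the carbon with the formyl group and S6 to the carbon with the methoxy group. C5-C3 forms and S6-C1 forms: two bonds form in the same step, and none breaks.

What becomes of the multiple bonds? C5-N7, drawn triple in the nitrile sulfide, drops to a double bond. C3-C1 drops to a single bond. The formal charges on N7 and S6 are gone from the drawn product.

What is new in `CO[C@H:1]1[S:6][N:7]=[CH:5][C@@H:3]1C=O`? It has a ring of five atoms, holding sulfur and nitrogen side by side. C1 and C3 are now drawn as stereocentres, with the methoxy group and the formyl group outside the ring.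

Counted from the separated molecules; in this class two molecules meet at the saddle point; all at B3LYP-D3(BJ)/def2-SVP, geometries and harmonic frequencies too, as ideal gases at 298.15 K and 1 atm each.

From electronic to Gibbs free energy a barrier adds three changes: zero-point energy, thermal enthalpy, and entropy times minus the temperature.

4.4 kcal/mol in electronic energy, 15.9 kcal/mol in free energy: a correction of +11.5 kcal/mol.

The entropy term alone comes to +11.3 kcal/mol: at the saddle point two molecules move as one unit, and free motion has turned into vibration.

491 reactions counted for the class: a median correction of +13.3 kcal/mol, four in five between +12.2 kcal/mol and +14.8 kcal/mol; here it lies under that range.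

Among these reactions a correction of +13.3 kcal/mol brought the electronic barrier to the one in free energy, within a margin of 1.5 kcal/mol, in at least four cases in five.

This reaction's own sum, 17.7 kcal/mol, misses the computed 15.9 kcal/mol by 1.8 kcal/mol: outside the margin.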